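`CC[N:1]=[N+:7]=[N-:4].CC(=O)OCC[C:6]#[CH:2]>>CC[n:1]1[n:7][n:4][cH:2][c:6]1CCOC(C)=O`

`CC[N:1]=[N+:7]=[N-:4].CCCC[C:6]#[CH:2]>>CCCC[c:6]1[n:1](CC)[n:7][n:4][cH:2]1`

As drawn, from left to right, either reaction is a 1,3-dipolar cycloaddition of an azide to an alkyne.

One group separates the two drawings: the acetoxymethyl member carries an acetoxymethyl group where the propyl member carries a propyl group. The azide is the same in both, ethyl azide, with the ethyl group on N1 and a chain of three nitrogens running N1, N7, N4. Each alkyne is terminal: C2 carries a hydrogen and C6 carries a methylene. In the acetoxymethyl member the alkyne partner is an acetate ester, and in the propyl member it is a plain hexyne. The changed group hangs on that methylene, one carbon out from C6, so it stands on no atom that gains a bond, but on an atom next to one. In both members two bonds form, N1-C6 and N4-C2. No atom leaves, C6 stays joined to C2, and N7 stays joined to N1 and N4. Each product is a triazole, a ring of five atoms with the ethyl group on N1 and a hydrogen on C2. On C6, the acetoxymethyl member's product has an acetoxyethyl chain and the propyl member's product has a butyl chain.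

Which barrier is the lower is said only for gaps over 1.0 kcal/mol; electronic energy and the gas phase apply to every barrier here; no structure is optimised anew for either level: the geometries are those of B3LYP-D3(BJ)/def2-SVP; both members' barriers are counted from the separated molecules.

At B3LYP-D3(BJ)/def2-SVP the calculation gives 12.0 kcal/mol for the acetoxymethyl member and 14.3 kcal/mol for the propyl member: the acetoxymethyl member has the lower barrier, by 2.3 kcal/mol.

The acetoxymethyl member's barrier stands at 19.1 kcal/mol and the propyl member's at 19.8 kcal/mol at ωB97M-V/def2-TZVP: the two lie 0.7 kcal/mol apart, too close to call.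

From B3LYP-D3(BJ)/def2-SVP to ωB97M-V/def2-TZVP the acetoxymethyl member's barrier moves by +7.1 kcal/mol and the propyl member's by +5.5 kcal/mol; the gap, the propyl member's barrier less the acetoxymethyl member's, goes from +2.3 kcal/mol to +0.7 kcal/mol: a move of 1.6 kcal/mol.

Among 510 counted pairs that 385 reactions of the class form, the same change of level moves a barrier by 6.0 kcal/mol in the median and a pair's gap by 0.3 kcal/mol, sizes without sign; eight of ten gaps move by 0.7 kcal/mol or less; where the gap is called at B3LYP-D3(BJ)/def2-SVP, in 267 pairs, the order holds at ωB97M-V/def2-TZVP in 231, turns in 1 and is too close to call in 35; the count takes in this pair too.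

Where a further pair of the class comes in, the gap at B3LYP-D3(BJ)/def2-SVP stands for the gap at ωB97M-V/def2-TZVP, give or take 0.7 kcal/mol in eight cases of ten; a barrier by itself moves by 6.0 kcal/mol in the median, at least twice as far as a gap (0.3 kcal/mol); these numbers leave aside how near either level comes to the truth.

With 1.6 kcal/mol, the move of this pair's gap lies beyond the allowance of 0.7 kcal/mol; the order of the two is called at B3LYP-D3(BJ)/def2-SVP and too close to call at ωB97M-V/def2-TZVP.

How often such an estimate holds was counted on some computed cases of the class; for further cases it may hold less often.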